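Two bonds have to be made in `C1[CH:1]=[CH:6][CH:4]=[CH:9]1.C1CC1[C:8](C1CC1)=[S:7]>>C1CC1[C:8]1(C2CC2)[C@H:1]2C[C@H:9]([CH:4]=[CH:6]2)[S:7]1`: C1-C8 and C9-S7. As drawn, from left to right, this step is a hetero-Diels-Alder reaction of a diene with a thiocarbonyl compound. The diene is cyclopentadiene, `[CH:6]1=[CH:1]C[CH:9]=[CH:4]1`, a five-membered carbon ring with double bonds at C1-C6 and C4-C9 and a methylene group linking C1 to C9. The thiocarbonyl partner is the thioketone `[S:7]=[C:8](C1CC1)C1CC1`, in which C8 carries two cyclopropyl groups and a double bond to S7. C1 and C9, the ends of the diene, each bear one hydrogen, and S7 bears nothing beyond its bond to C8. As drawn, C1-C6 and C4-C9 each drop to a single bond, C6-C4 rises to a double bond, and C8-S7 drops to a single bond. In the product, `[CH:6]1=[CH:4][C@H:9]2C[C@@H:1]1[C:8](C1CC1)(C1CC1)[S:7]2`, the two new bonds close a six-membered ring holding S7, and the methylene group bridges this ring between C1 and C9. C8 bears the two cyclopropyl groups, C1 and S7, and S7 is a ring sulfide between C8 and C9. Gas phase, electronic energies, barriers from the separated molecules; the geometries come from B3LYP-D3(BJ)/def2-SVP. This step's barrier is 7.6 kcal/mol at B3LYP-D3(BJ)/def2-SVP and 12.5 kcal/mol at ωB97M-V/def2-TZVP: it moves by +4.9 kcal/mol. In its class the 148 steps computed alike have a median move of +6.1 kcal/mol; eight of ten of those steps lie between +3.9 kcal/mol and +7.2 kcal/mol: this step lies inside that span. For a next step computed alike, put the ωB97M-V/def2-TZVP barrier at the B3LYP-D3(BJ)/def2-SVP barrier plus the class's median, allowance 2.2 kcal/mol: eight of ten or more of the steps counted came within the allowance. By themselves this step's two barriers differ by 4.9 kcal/mol; the median puts the sum at 13.7 kcal/mol, a distance of 1.2 kcal/mol: within the allowance. This step is one of the 148 steps counted.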